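The bonds to make and break all stand in this reaction: `CC(=O)O[C:6]1=[CH:5][CH2:7][C:4](=O)[O:1][C@@H:2]1C>>CC(=O)O/[C:6]([CH:5]=[CH2:7])=[CH:2]\C.O=[C:4]=[O:1]`. Which ones have to go? C7-C4 breaks and C2-O1 breaks. Does a bond form between two atoms that were unconnected? No: every change sits on a bond that is already there. C7-C5 rises to a double bond, C6-C2 rises to a double bond and O1-C4 rises to a double bond, while C5-C6 drops to a single bond.

Now look at the reactant, `CC(=O)O[C:6]1=[CH:5][CH2:7][C:4](=O)[O:1][C@@H:2]1C`. It is a six-membered lactone. C4 is the carbonyl carbon, O1 is the ring oxygen, and C2 joins O1 to C6. C2 carries a methyl group and one hydrogen, and it is the stereocentre as drawn. C6 carries the acetoxy group and is double-bonded to C5. C7 is the methylene group between C5 and C4.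

Count the ring bonds with me: C6-C5, C5-C7, C7-C4, C4-O1, O1-C2 and C2-C6. That makes six, and every one of them is on your list of changes.

What leaves? C4 goes off with O1 and its own carbonyl oxygen, and those three atoms are carbon dioxide, `O=C=O`. What stays? The carbons C7, C5, C6 and C2 remain linked in that sequence, with a double bond at each end of the chain. That is the diene, `[CH2:7]=[CH:5]/[C:6](=[CH:2]/C)OC(C)=O`. Does a hydrogen move? No: C7 carries two hydrogens on both sides of the arrow, and C5 and C2 carry one each. The methyl group stays on C2 and the acetoxy group stays on C6.

No structure was relaxed in a solvent: each number there rests on single points at the gas-phase geometries and is set against the gas phase; energies are electronic, at B3LYP-D3(BJ)/def2-SVP, the barrier counted from the minimum at the reactant end of the path; 0.5 kcal/mol or less counts as about the same. The calculation gives the loss of carbon dioxide from this ring a barrier of 36.1 kcal/mol in the gas phase. With the conductor-like model, acetonitrile lowers the barrier by 2.8 kcal/mol; toluene lowers it by 1.5 kcal/mol. With SMD, acetonitrile lowers the barrier by 2.3 kcal/mol; toluene lowers it by 1.0 kcal/mol. The conductor-like model and SMD lie within 0.5 kcal/mol of each other in the barrier, for each solvent. Charges are IAO charges. The labelled atoms are the ring atoms of the reactant as drawn, C2, C4, C5, C6, C7 and O1: C7-C4 and C2-O1 break, C7-C5, C6-C2 and O1-C4 rise to double bonds, and C5-C6 drops to a single bond. The labelled atoms bear about as much charge, whatever its sign, at the transition state as at the reactant end of the path. Take 100 steps computed alike whose labelled atoms bear about as much charge, signs aside, at the transition state: acetonitrile in the conductor-like model lowers the barrier in 51 of them, leaves it about the same in 33 and raises it in 16; this step is among the 51 with the lower barrier; in SMD acetonitrile lowers this step's barrier.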